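How high is the barrier of this step, and what does that number depend on?

Start with the drawing: `CC(C)(c1ccccc1)[C:7]#[CH:4].Cl[B:2](Cl)[Cl:5]>>CC(C)(c1ccccc1)/[C:7](=[CH:4]/[Cl:5])[B:2](Cl)Cl`. C7 is the internal alkyne carbon, and it carries a quaternary carbon with two methyl groups and a phenyl ring. C4 is the terminal alkyne carbon, and it carries one hydrogen. B2 carries three chlorines, and one of them is Cl5. In the product, B2 is bonded to C7 and Cl5 is bonded to C4. So C7-B2 forms, C4-Cl5 forms and B2-Cl5 breaks.

As drawn, from left to right, this step is a haloboration of an alkyne, boron and the halogen adding to one side over four centres.

The forecaster reasoned that a boron-chlorine bond and the second pi bond of the alkyne would be traded for a vinyl carbon-chlorine bond and a vinyl carbon-boron bond. The forecaster concluded that the net would be clearly exothermic. It expected the product to stay well below the reactants. The forecaster thought that a pre-complex would lower the approach. It expected the chlorine transfer through a four-centre geometry to cost energy with a tertiary group nearby.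

Turning to energies, the level is ωB97M-V/def2-TZVP//B3LYP-D3(BJ)/def2-SVP in the gas phase and the energies are given in electronic energy, unless something else is named; a barrier is counted from the separated molecules. The calculation gives an 18.8 kcal/mol barrier in electronic energy above the separated molecules at ωB97M-V/def2-TZVP//B3LYP-D3(BJ)/def2-SVP in the gas phase. The blind forecast of 17.0 kcal/mol for the barrier in electronic energy above the separated molecules at ωB97M-V/def2-TZVP//B3LYP-D3(BJ)/def2-SVP in the gas phase lies 1.8 kcal/mol under the calculated value and counts as a hit.

One saddle point can be quoted as several numbers, all of them correct, so take them one at a time. Begin by walking through the kinds of energy from that bare value. The first correction brings a 19.3 kcal/mol barrier in electronic energy with zero-point energy above the separated molecules at ωB97M-V/def2-TZVP//B3LYP-D3(BJ)/def2-SVP in the gas phase.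

The enthalpy of activation is the heat taken up at constant pressure in going from the starting molecules to the transition state. The walk continues with an 18.9 kcal/mol barrier in enthalpy above the separated molecules at ωB97M-V/def2-TZVP//B3LYP-D3(BJ)/def2-SVP in the gas phase. Then comes a 31.9 kcal/mol barrier in free energy (harmonic, 1 atm) above the separated molecules at ωB97M-V/def2-TZVP//B3LYP-D3(BJ)/def2-SVP in the gas phase. Going from electronic energy to free energy (harmonic, 1 atm) at B3LYP-D3(BJ)/def2-SVP in the gas phase raises the barrier, counted from the separated molecules, by 13.1 kcal/mol. A second treatment of the vibrations yields a 32.8 kcal/mol barrier in free energy (low modes after Grimme, 1 atm) above the separated molecules at ωB97M-V/def2-TZVP//B3LYP-D3(BJ)/def2-SVP in the gas phase. The standard state is the remaining choice, and it brings a 30.0 kcal/mol barrier in free energy (harmonic, 1 M) above the separated molecules at ωB97M-V/def2-TZVP//B3LYP-D3(BJ)/def2-SVP in the gas phase. Its partner under the second treatment is a 30.9 kcal/mol barrier in free energy (low modes after Grimme, 1 M) above the separated molecules at ωB97M-V/def2-TZVP//B3LYP-D3(BJ)/def2-SVP in the gas phase.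

Now the starting point of the count. The other zero is the complex of the two partners, the minimum at the reactant end of the path. That zero carries a 23.9 kcal/mol barrier in electronic energy above the complex of the two partners at ωB97M-V/def2-TZVP//B3LYP-D3(BJ)/def2-SVP in the gas phase. The same zero also carries a 27.6 kcal/mol barrier in free energy (harmonic, 1 M) above the complex of the two partners at ωB97M-V/def2-TZVP//B3LYP-D3(BJ)/def2-SVP in the gas phase.

The gap between the two zeros has a figure of its own. Counted from the complex of the two partners the barrier in electronic energy at B3LYP-D3(BJ)/def2-SVP in the gas phase is 7.6 kcal/mol higher than counted from the separated molecules. One caution: in a basis of this size each partner borrows the other's basis functions once the two are close, which lowers the complex and the transition state by a few kcal/mol against the separated molecules (basis-set superposition).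

What remains is where the step leads. The step has a reaction energy in electronic energy between the separate, relaxed molecules of the two sides at ωB97M-V/def2-TZVP//B3LYP-D3(BJ)/def2-SVP in the gas phase that comes to -15.6 kcal/mol. The blind forecast of -27.0 kcal/mol for the reaction energy in electronic energy between the separate, relaxed molecules of the two sides at ωB97M-V/def2-TZVP//B3LYP-D3(BJ)/def2-SVP in the gas phase lies 11.4 kcal/mol under the calculated value. The path has a reaction energy in electronic energy between the minima at the two ends of the path at ωB97M-V/def2-TZVP//B3LYP-D3(BJ)/def2-SVP in the gas phase that comes to -10.5 kcal/mol. It also has a reaction energy in electronic energy between the minima at the two ends of the path at B3LYP-D3(BJ)/def2-SVP in the gas phase that comes to -12.0 kcal/mol.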